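`o1[cH:2][cH:8][cH:3][cH:1]1.Fc1ccc([CH:7]=[O:6])cc1`

What has to change before anything can be said about height? Two bonds form: C2-C7 is a new bond between a furan carbon next to the ring oxygen and the aldehyde carbon, and C1-O6 is a new bond between the other such furan carbon and the aldehyde oxygen. Within the furan, C2-C8 drops to a single bond, C3-C1 drops to a single bond, and C8-C3 rises to a double bond. The carbonyl bond C7-O6 drops to a single bond. The partners are `c1ccoc1` and `O=Cc1ccc(F)cc1`, and the product is the bicyclic `Fc1ccc([C@@H]2O[C@@H]3C=C[C@H]2O3)cc1`. At the saddle point the reacting atoms form a ring of six atoms, and the approach is endo.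

Every structure used below, the saddle point and the minima on both sides, was optimised at B3LYP-D3(BJ)/def2-SVP in the gas phase; each further level is a single point on those structures. A sceptic asks what a barrier means until its convention is fixed. Here, energies are given in electronic energy at B3LYP-D3(BJ)/def2-SVP in the gas phase, unless something else is named, and a barrier is counted from the separated molecules.

How high is the saddle point at the level that found it? The optimisation yields a barrier of 25.8 kcal/mol in electronic energy above the separated molecules at B3LYP-D3(BJ)/def2-SVP in the gas phase. What does the second basis set with the same functional say? That single point has a barrier of 24.2 kcal/mol in electronic energy above the separated molecules at B3LYP-D3(BJ)/6-31G(d)//B3LYP-D3(BJ)/def2-SVP in the gas phase. And the next level? It returns a barrier of 27.0 kcal/mol in electronic energy above the separated molecules at M06-2X/def2-TZVP//B3LYP-D3(BJ)/def2-SVP in the gas phase. The remaining level gives a barrier of 23.4 kcal/mol in electronic energy above the separated molecules at PBE0-D3(BJ)/def2-TZVP//B3LYP-D3(BJ)/def2-SVP in the gas phase.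

Is the product above or below the reactants? At the geometry's own level the calculation finds a reaction energy of 10.9 kcal/mol in electronic energy between the separate, relaxed molecules of the two sides at B3LYP-D3(BJ)/def2-SVP in the gas phase. Next stands a reaction energy of 8.5 kcal/mol in electronic energy between the separate, relaxed molecules of the two sides at B3LYP-D3(BJ)/6-31G(d)//B3LYP-D3(BJ)/def2-SVP in the gas phase. Then comes a reaction energy of 7.0 kcal/mol in electronic energy between the separate, relaxed molecules of the two sides at M06-2X/def2-TZVP//B3LYP-D3(BJ)/def2-SVP in the gas phase. The fourth value is a reaction energy of 5.0 kcal/mol in electronic energy between the separate, relaxed molecules of the two sides at PBE0-D3(BJ)/def2-TZVP//B3LYP-D3(BJ)/def2-SVP in the gas phase.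

By how much does each barrier differ from that of the geometry's own level, and which way? In electronic energy in the gas phase, the change from B3LYP-D3(BJ)/def2-SVP to B3LYP-D3(BJ)/6-31G(d)//B3LYP-D3(BJ)/def2-SVP lowers the barrier, counted from the separated molecules, by 1.6 kcal/mol. In electronic energy in the gas phase, the change from B3LYP-D3(BJ)/def2-SVP to M06-2X/def2-TZVP//B3LYP-D3(BJ)/def2-SVP raises the barrier, counted from the separated molecules, by 1.3 kcal/mol. In electronic energy in the gas phase, the change from B3LYP-D3(BJ)/def2-SVP to PBE0-D3(BJ)/def2-TZVP//B3LYP-D3(BJ)/def2-SVP lowers the barrier, counted from the separated molecules, by 2.4 kcal/mol.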